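Read the groups around the ring in the reaction as drawn: `CO[C:7]1=[C:2](OC)[C@@H:1](c2ccco2)[C:6]1=O>>CO[C:7](/[C:2](OC)=[CH:1]\c1ccco1)=[C:6]=O`. As drawn, from left to right, this step is an electrocyclic ring opening of a cyclobutenone to a vinylketene.

What do you see on the left? The ring has four carbons, C1, C2, C6 and C7, and one carbon-carbon double bond, C7-C2. A methoxy group stands on C7 and another on C2, one at each end of that double bond. C6 is the carbonyl carbon, with its oxygen outside the ring, and it is bonded to C7 and to C1. C1 is the saturated ring carbon: it bears a hydrogen and a furyl group, joined through the furan carbon next to the furan oxygen, and it is the stereocentre of the molecule as drawn.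

Which bonds change? Four of them, all among these ring carbons. C6-C1 breaks, and it is the one bond that does. C6-C7 rises to a double bond. C7-C2 drops to a single bond. C2-C1 rises to a double bond. Does a bond form between two atoms that were unbonded? None does.

What is new in the product? The ring is gone, and an open chain stands in its place. C6 now bears two double bonds, the new one to C7 and the one to its oxygen. C1, with its hydrogen and its furyl group, is now an alkene carbon, and the stereocentre is gone.

Counted from the minimum at the reactant end of the path: electronic energies, gas phase, geometries from B3LYP-D3(BJ)/def2-SVP throughout. From M06-2X/def2-TZVP to ωB97M-V/def2-TZVP this step's barrier goes from 29.5 kcal/mol to 30.6 kcal/mol: by +1.1 kcal/mol. Of its class 91 steps are computed alike: for them that move has a median of +0.9 kcal/mol, and eight of ten lie between +0.6 kcal/mol and +1.5 kcal/mol: this step lies inside that span. In eight of ten or more of these steps the class's median, added to the barrier at M06-2X/def2-TZVP, gave the barrier at ωB97M-V/def2-TZVP to within 0.6 kcal/mol: on a next step of the class computed alike allow for that much. This step's own sum, 30.4 kcal/mol, misses its barrier at ωB97M-V/def2-TZVP by 0.2 kcal/mol: within the allowance.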